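`C[C@@:4]12[N:7]=[N:5][C@@H:1]([N:10]=[N:11]1)[C:6](C)=[CH:2]2>>C[c:4]1[n:7][n:5][cH:1][c:6](C)[cH:2]1.[N:10]#[N:11]`

`C[Si](C)(C)[C:6]1=[CH:2][C@@:4]2(C)[N:7]=[N:5][C@@H:1]1[N:10]=[N:11]2>>C[Si](C)(C)[c:6]1[cH:1][n:5][n:7][c:4](C)[cH:2]1.[N:10]#[N:11]`

Taken from left to right as drawn, each of the two reactions is a retro-Diels-Alder loss of dinitrogen from the bicyclic adduct of an azine and an alkyne.

Both the methyl member and the trimethylsilyl member have the same bicyclic skeleton on the left: two bridgehead carbons, C4 and C1, joined by three bridges of two atoms each. N7 and N5 form one bridge, with a double bond between them. N11 and N10 form another, also with a double bond, N11 on C4 and N10 on C1. C2 and C6 make up the remaining bridge, C2 on C4 and C6 on C1. On the right of each reaction stand two molecules: dinitrogen, made of N10 and N11, and a six-membered ring of C4, N7, N5, C1, C6 and C2. Two bonds are gone: C4-N11 and N10-C1 break. N11-N10 rises to a triple bond. C4-N7, C4-C2, C1-N5 and C1-C6, single on the left, gain double-bond character in the new ring, and N5-N7 and C2-C6, double on the left, lose it in part. The one group changed stands on C6: a methyl group in the methyl member, a trimethylsilyl group in the trimethylsilyl member. On the left, C6 is next to C1, an atom of the breaking bond N10-C1. On the right, the group sits on C6 as a ring carbon between C1 and C2.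

The structures of reactants and products were optimised once, in the gas phase, and both media use them; for both members the reaction energy is taken between the separate, relaxed molecules of the two sides, right-hand side less left-hand side; only the medium changes; the reaction energies stay electronic and at B3LYP-D3(BJ)/def2-SVP; reaction energies are ranked with their signs, the more negative being the lower, and not ranked at 1.0 kcal/mol or less apart.

Taken in the gas phase, the reaction energy is -59.3 kcal/mol in the methyl member's case and -56.2 kcal/mol in the trimethylsilyl member's; the two differ by 3.1 kcal/mol, with the methyl member the lower.

For the reaction energy in a conductor-like polarizable continuum model of acetonitrile the calculation returns -61.0 kcal/mol for the methyl member and -57.8 kcal/mol for the trimethylsilyl member: a difference of 3.2 kcal/mol, and the methyl member lies lower.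

Run the trimethylsilyl member's reaction forwards and the methyl member's backwards, on paper: the energy of that exchange is the trimethylsilyl member's reaction energy less the methyl member's.

The methyl member's reaction energy shifts by -1.7 kcal/mol between the gas phase and the conductor-like model of acetonitrile; the trimethylsilyl member's shifts by -1.6 kcal/mol; the difference reads +3.1 kcal/mol in the gas phase and +3.2 kcal/mol in the conductor-like model of acetonitrile and so changes by 0.1 kcal/mol.

For 53 counted pairs from 42 reactions of the class, a reaction energy shifts by 1.8 kcal/mol in the median, a difference by 0.3 kcal/mol (sizes only); eight in ten differences change by 0.5 kcal/mol at most; ranking is possible in the gas phase for 30 pairs: in the conductor-like model of acetonitrile the ranking comes out the same in 28, opposite in none, too close to call in 2; this pair is one of the pairs counted for the class.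

On a further pair from this class, the difference in the gas phase serves as the estimate in the conductor-like model of acetonitrile, to within 0.5 kcal/mol eight times out of ten; of the 30 ranked pairs the ranking survives in 28; for a single reaction energy the median shift is 1.8 kcal/mol: at least twice a difference's 0.3 kcal/mol; the counts compare one setting with the other and give no verdict on the continuum model.

The rule, applied to this pair, misses by 0.1 kcal/mol, within the 0.5 kcal/mol allowed; the methyl member stays the lower member, in the gas phase and in the conductor-like model of acetonitrile.

How often such an estimate holds was counted on some computed cases of the class; for further cases it may hold less often.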